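`O=[C:1]1[CH2:3][C:9](Cl)=[CH:6][C@H:5](c2ccccc2)[O:2]1>>O=[C:1]=[O:2].Cl[C:9](=[CH2:3])/[CH:6]=[CH:5]/c1ccccc1`

`COC(=O)O[C:9]1=[CH:6][C@H:5](c2ccccc2)[O:2][C:1](=O)[CH2:3]1>>COC(=O)O[C:9](/[CH:6]=[CH:5]/c1ccccc1)=[CH2:3].O=[C:1]=[O:2]`

The pair shown is made of two reactions of a single class: each time, from left to right as drawn, a retro-hetero-Diels-Alder loss of carbon dioxide from a 3,6-dihydro-2-pyranone to a diene.

One group on C9 is all that separates the two structures: a chlorine atom in the chloro member, and a methoxycarbonyloxy group, bound through one of its oxygens, in the methoxycarbonyloxy member. On the left-hand side of each reaction stands a single molecule, a six-membered ring built from C1, C3, C9, C6, C5 and O2. C1 carries a carbonyl oxygen, C5 carries a phenyl group, and C9 and C6 share the ring's double bond. On the right-hand side of each reaction stand two molecules: carbon dioxide, made from C1, O2 and the carbonyl oxygen, and an open-chain diene with C3, C9, C6 and C5 in a row.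

The bond changes are the same in both members. C3-C1 breaks and C5-O2 breaks, which opens the ring. C3-C9 rises to a double bond, as does C6-C5, and O2-C1 rises to a double bond in carbon dioxide. C9-C6 drops to a single bond.

The changed group stands on C9 on both sides: on a ring carbon on the left, on an inner carbon of the diene on the right. C9 is itself an atom whose bonds change, as C3-C9 and C9-C6 both end on it. C3, one end of the broken C3-C1, is next to C9. C5, one end of the broken C5-O2, is two bonds from C9.

Lower means further towards the negative; at 1.0 kcal/mol or less apart, two reaction energies are too close to call; what is compared throughout is the electronic reaction energy in the gas phase; structures are not part of the comparison: reactants and products are those optimised at B3LYP-D3(BJ)/def2-SVP for both levels; for both members the reaction energy is taken between the separate, relaxed molecules of the two sides, right-hand side less left-hand side.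

At B3LYP/def2-SVP the chloro member shows a reaction energy of -9.0 kcal/mol, the methoxycarbonyloxy member one of -8.4 kcal/mol; with a difference of 0.6 kcal/mol no lower member is named.

The chloro member has a reaction energy of -3.4 kcal/mol at B3LYP-D3(BJ)/def2-SVP, the methoxycarbonyloxy member one of -1.5 kcal/mol; the difference comes to 1.9 kcal/mol, and the lower value belongs to the chloro member.

The difference, the methoxycarbonyloxy member's reaction energy less the chloro member's, is what a formal exchange would cost or give: the methoxycarbonyloxy member's reaction forwards together with the chloro member's backwards.

From B3LYP/def2-SVP to B3LYP-D3(BJ)/def2-SVP, +5.6 kcal/mol is the shift of the chloro member's reaction energy and +6.9 kcal/mol that of the methoxycarbonyloxy member's; that takes the difference from +0.6 kcal/mol to +1.9 kcal/mol: a change of 1.3 kcal/mol.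

From 307 reactions of this class 388 pairs were formed and counted: 0.4 kcal/mol is the median size of a difference's change, 4.5 kcal/mol that of a reaction energy's shift; in eight pairs out of ten the change is 0.9 kcal/mol or less; a lower member can be named at B3LYP/def2-SVP in 277 pairs: at B3LYP-D3(BJ)/def2-SVP the same member is lower in 259, the other in none, and the call is too close in 18; this pair is one of the pairs counted for the class.

If a pair is a new one of this class, the difference at B3LYP/def2-SVP is kept as the estimate at B3LYP-D3(BJ)/def2-SVP, with 0.9 kcal/mol either way covering eight cases out of ten; the lower member stays the lower in 259 of 277 pairs that can be ranked; a difference changes by 0.4 kcal/mol in the median, a reaction energy on its own shifts by 4.5 kcal/mol: at least twice as much; the counts compare one setting with the other and give no verdict on either level.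

This pair: a change of 1.3 kcal/mol in the difference, outside the 0.9 kcal/mol that covers eight pairs in ten; no ranking can be given at B3LYP/def2-SVP; at B3LYP-D3(BJ)/def2-SVP the chloro member is the lower.

How often such an estimate holds was counted on some computed cases of the class; for further cases it may hold less often.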